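Which bonds have to be made and broken in `Fc1cccc([C:1]([CH:3]=[C:5]=[O:8])=[O:10])c1.C[C:6](C(F)(F)F)=[O:9]>>C[C@:6]1(C(F)(F)F)[O:10][C:1](c2cccc(F)c2)=[CH:3][C:5](=[O:8])[O:9]1`? O10-C6 forms, and C5-O9 forms. No connection between two atoms is cut outright: every atom of `O=C=CC(=O)c1cccc(F)c1` and of `CC(=O)C(F)(F)F` stays on in `C[C@@]1(C(F)(F)F)OC(=O)C=C(c2cccc(F)c2)O1`, and the remaining changes are changes of bond order.

What becomes of the chain in the ketene? O10 is the ketone oxygen on C1, C1 also bears the meta-fluorophenyl group, and C3 is the carbon with the one hydrogen, lying between C1 and C5. C1-C3 rises to a double bond. O10-C1 drops to a single bond. C3-C5 drops to a single bond. O8 stands doubly bonded to C5 in both drawn structures, and C5 ends as an ester carbon, joined to O8, O9 and C3.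

What becomes of the ketone? C6 carries a methyl group and a trifluoromethyl group, and O9 is its carbonyl oxygen. C6-O9 drops to a single bond. C6 then holds four different groups: methyl, trifluoromethyl, O9 and O10.

What ring results? O10, C1, C3 and C5 make up a chain of four atoms, and C6 and O9 a unit of two atoms. O10 joins C6 at one end of the chain, and O9 joins C5 at the other. Going round, the path runs C6, O10, C1, C3, C5, O9 and back to C6. The product ring is six-membered, with two oxygens and four carbons, and O8 stays outside it.

How high is the barrier of this step?

Each number in a solvent rests on single points at the gas-phase geometries, in electronic energy at B3LYP-D3(BJ)/def2-SVP, and is set against the gas phase; the barrier is counted from the complex of the two partners; up to 0.5 kcal/mol counts as about the same. The calculation finds a barrier of 5.2 kcal/mol in the gas phase for this step.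

In acetonitrile the conductor-like model raises the barrier by 1.9 kcal/mol and SMD raises it by 1.5 kcal/mol. In toluene the conductor-like model raises the barrier by 1.0 kcal/mol and SMD raises it by 0.6 kcal/mol. Of the two solvents in the conductor-like model, acetonitrile gives the higher barrier, by 0.9 kcal/mol.

By charge is meant the IAO charge. The labelled atoms are C1, C3, C5, O8 and O10 of the ketene and C6 and O9 of the ketone, and at them O10-C6 and C5-O9 form, C1-C3 rises to a double bond, and O10-C1, C3-C5 and C6-O9 drop to a single bond, while O8-C5 is drawn double on both sides. The labelled atoms bear about as much charge, whatever its sign, at the transition state as at the reactant end of the path. Take 100 steps computed alike whose labelled atoms bear about as much charge, signs aside, at the transition state: acetonitrile in the conductor-like model lowers the barrier in 47 of them, leaves it about the same in 35 and raises it in 18; this step is among the 18 with the higher barrier; in SMD acetonitrile raises this step's barrier.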